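`Fc1cccc(-c2cc[n:1]cc2)c1.[CH2:5]1[O:6][O:7]1`

Look at the structures first. The pyridine nitrogen, N1, has only its two ring carbons as neighbours. The ring carbon opposite it carries a phenyl ring, and that phenyl ring has a fluorine meta to the link. The other partner is a three-membered ring of one carbon and two oxygens, and its carbon bears two hydrogens. You can call that carbon C5 and the oxygens O6 and O7.

The step as drawn is `Fc1cccc(-c2cc[n:1]cc2)c1.[CH2:5]1[O:6][O:7]1>>Fc1cccc(-c2cc[n+:1]([O-:6])cc2)c1.[CH2:5]=[O:7]`. As drawn, from left to right, this step is an oxidation of a pyridine at nitrogen to its N-oxide by a dioxirane.

What has to change? The N1-O6 bond forms, while O6-O7 and O6-C5 break. O7-C5 rises to a double bond.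

What would you predict from the drawing alone? The forecaster reasoned that the pyridine nitrogen would be a moderate nucleophile. It thought the aryl group would be roughly neutral, with the meta fluorine pulling back what the ring gained. The forecaster argued that the weak oxygen-oxygen bond of the parent dioxirane should invite attack. The forecaster concluded that this attack should come readily. The forecaster expected a clearly downhill step, with a strong carbonyl double bond gained for a weak oxygen-oxygen bond. It reasoned that the moderately strong nitrogen-oxygen bond of the product would temper that gain.

So how high is the climb? Unless something else is named, barriers are counted from the separated molecules and given in electronic energy, in the gas phase, at ωB97M-V/def2-TZVP//B3LYP-D3(BJ)/def2-SVP. The calculation gives a barrier of 20.8 kcal/mol above the separated molecules, in electronic energy at ωB97M-V/def2-TZVP//B3LYP-D3(BJ)/def2-SVP in the gas phase. The blind forecast of 13.0 kcal/mol for the barrier in electronic energy above the separated molecules at ωB97M-V/def2-TZVP//B3LYP-D3(BJ)/def2-SVP in the gas phase lies 7.8 kcal/mol under the calculated value.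

What happens when you change the kind of energy? Zero-point energy comes first, with a barrier of 20.7 kcal/mol above the separated molecules, in electronic energy with zero-point energy at ωB97M-V/def2-TZVP//B3LYP-D3(BJ)/def2-SVP in the gas phase. Enthalpy brings a barrier of 20.6 kcal/mol above the separated molecules, in enthalpy at ωB97M-V/def2-TZVP//B3LYP-D3(BJ)/def2-SVP in the gas phase. Free energy gives a barrier of 31.0 kcal/mol above the separated molecules, in free energy (harmonic, 1 atm) at ωB97M-V/def2-TZVP//B3LYP-D3(BJ)/def2-SVP in the gas phase. Now treat the low modes, and you have a barrier of 32.2 kcal/mol above the separated molecules, in free energy (low modes after Grimme, 1 atm) at ωB97M-V/def2-TZVP//B3LYP-D3(BJ)/def2-SVP in the gas phase. What is a standard state? The standard state of a free energy is the fixed concentration, or for a gas the fixed pressure, at which each species is counted. Change it, and you reach a barrier of 30.3 kcal/mol above the separated molecules, in free energy (low modes after Grimme, 1 M) at ωB97M-V/def2-TZVP//B3LYP-D3(BJ)/def2-SVP in the gas phase.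

Where do you start counting? So far every barrier has stood above the separated molecules. The two partners also form a complex, and that minimum offers a barrier of 25.3 kcal/mol above the complex of the two partners, in electronic energy at ωB97M-V/def2-TZVP//B3LYP-D3(BJ)/def2-SVP in the gas phase. The distance between the two zeros deserves its own look. Counted from the complex of the two partners the barrier in electronic energy at B3LYP-D3(BJ)/def2-SVP in the gas phase is 6.5 kcal/mol higher than counted from the separated molecules. Keep basis-set superposition in mind: with a double-zeta basis, partners that sit close use each other's basis functions, so the complex and the saddle point both come out a few kcal/mol too low relative to the separated molecules.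

Where does the step lead? The path ends with a reaction energy that comes to -28.6 kcal/mol between the minima at the two ends of the path, in electronic energy at ωB97M-V/def2-TZVP//B3LYP-D3(BJ)/def2-SVP in the gas phase. The same path also has a reaction energy that comes to -36.4 kcal/mol between the minima at the two ends of the path, in electronic energy at B3LYP-D3(BJ)/def2-SVP in the gas phase. The separated molecules give a reaction energy that comes to -27.1 kcal/mol between the separate, relaxed molecules of the two sides, in electronic energy at ωB97M-V/def2-TZVP//B3LYP-D3(BJ)/def2-SVP in the gas phase. The blind forecast of -33.0 kcal/mol for the reaction energy in electronic energy between the separate, relaxed molecules of the two sides at ωB97M-V/def2-TZVP//B3LYP-D3(BJ)/def2-SVP in the gas phase lies 5.9 kcal/mol under the calculated value.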